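`C[C:6](CC#N)=[CH2:1].N#Cc1cccc([C:8](=[O:3])[O:10][OH:4])c1>>C[C@:6]1(CC#N)[CH2:1][O:4]1.N#Cc1cccc([C:8]([OH:3])=[O:10])c1`

`C[C:6](CC#N)=[CH2:1].Fc1c(F)c(F)c([C:8](=[O:3])[O:10][OH:4])c(F)c1F>>C[C@@:6]1(CC#N)[CH2:1][O:4]1.Fc1c(F)c(F)c([C:8]([OH:3])=[O:10])c(F)c1F`

As drawn, from left to right, either reaction is an epoxidation of an alkene by a peracid (the Prilezhaev reaction).

The 3-cyanophenyl member and the pentafluorophenyl member start from one and the same alkene, `[CH2:1]=[C:6](C)CC#N`: a terminal methylene, C1, is double-bonded to C6, and C6 also carries a methyl group and a cyanomethyl group. Each member pairs that alkene with a peracid, and the working end of the peracid is alike in both: C8 is double-bonded to O3 and single-bonded to O10, O10 is joined to O4, and O4 carries H4.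

The bond changes read alike in both members. O4 passes across to the alkene: C1-O4 forms and C6-O4 forms, closing a three-membered ring of C1, C6 and O4. C1-C6 drops to a single bond. O4-O10 breaks. O4-H4 breaks, and H4-O3 forms. C8-O3 drops to a single bond, and O10-C8 rises to a double bond.

The difference lies in the aromatic ring on C8. In the 3-cyanophenyl member that ring holds one cyano group, meta to C8; in the pentafluorophenyl member all five remaining ring positions hold fluorine. The changed group is attached at C8, which makes or breaks no bond as drawn, and C8 is next to O3 and O10, which do. The products are an epoxide, with the methyl and cyanomethyl groups on C6, and the carboxylic acid of each peracid, with the aromatic ring still on C8. The members' epoxides are drawn as mirror images, but the hand is arbitrary: each member gives both enantiomers.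

Either member's barrier starts from the separated molecules; two barriers that lie 1.0 kcal/mol or less apart count as too close to call; the energies in both media rest on the geometries optimised in the gas phase; the barriers are told in electronic energy, all of them at B3LYP-D3(BJ)/def2-SVP. In the gas phase one finds a barrier of 10.4 kcal/mol for the 3-cyanophenyl member and of 9.7 kcal/mol for the pentafluorophenyl member; with 0.7 kcal/mol between the two, the barriers are too close to call. In a conductor-like polarizable continuum model of acetonitrile the barrier is 9.3 kcal/mol for the 3-cyanophenyl member and 8.2 kcal/mol for the pentafluorophenyl member; the pentafluorophenyl member's is the lower by 1.1 kcal/mol. From the gas phase to the conductor-like model of acetonitrile the 3-cyanophenyl member's barrier moves by -1.1 kcal/mol and the pentafluorophenyl member's by -1.5 kcal/mol: the gap (the pentafluorophenyl member's barrier less the 3-cyanophenyl member's) goes from -0.7 kcal/mol to -1.1 kcal/mol and so moves by 0.4 kcal/mol. Across 539 counted pairs of 397 reactions in this class, a single barrier moves by a median of 1.7 kcal/mol, the gap of a pair by a median of 0.5 kcal/mol, signs left aside; eight of ten gaps keep within 1.3 kcal/mol; where the gap is called in the gas phase, in 380 pairs, the order holds in the conductor-like model of acetonitrile in 320, turns in 3 and is too close to call in 57; this pair is one of those counted. With a further pair of the class in view, the gap in the conductor-like model of acetonitrile is usually found within 1.3 kcal/mol of the gap in the gas phase; against a gap's 0.5 kcal/mol, a barrier's own median move is 1.7 kcal/mol: twice as much or more; these numbers are on the change of medium alone, not on how true the continuum model is. This pair's gap moves by 0.4 kcal/mol, within the 1.3 kcal/mol that eight of ten keep; and an order that cannot be called in the gas phase is called in the conductor-like model of acetonitrile: the lower barrier is the pentafluorophenyl member's.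

How often such an estimate holds was counted on some computed cases of the class; for further cases it may hold less often.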